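How high is the barrier of this step, and which of its several numbers should I quote?

Start with what sits on the reacting atoms in the drawing, `[CH:5]#[N+:3][CH2-:1].CCOC[C:4]#[CH:8]>>CCOC[C:4]1=[CH:8][CH:5]=[N:3][CH2:1]1`. On the left stands a chain of three heavy atoms: C1 is a methylene end with a formal negative charge, N3 carries a formal positive charge, and C5 is a terminal carbon with one hydrogen. On the right, C4 bears the ethoxymethyl group, and C8 is the bare alkyne end with one hydrogen. The ether oxygen sits one carbon away from C4. The bonds C5-C8 and C1-C4 form. The product contains a five-membered ring.

The step drawn here, read from left to right, is a 1,3-dipolar cycloaddition of a nitrile ylide to an alkyne.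

Before any calculation, here is the reasoning from the structures alone. The forecaster thought nitrile ylides were among the most reactive dipoles, and it expected a barrier to match. It reasoned that the filled orbital of the dipole would interact with the empty pi orbital of the alkyne. The forecaster judged that the ether oxygen would mainly spectate. For the overall energy, it argued that pi bonds would be traded for sigma bonds. It argued that the charge-separated dipole would be consumed and that the new ring would gain conjugation. Those changes should release energy.

Now we need a convention for the numbers: barriers are counted from the separated molecules; unless something else is named they are given in electronic energy, in the gas phase, at ωB97M-V/def2-TZVP//B3LYP-D3(BJ)/def2-SVP. For the saddle point, the calculation arrives at a barrier in electronic energy above the separated molecules at ωB97M-V/def2-TZVP//B3LYP-D3(BJ)/def2-SVP in the gas phase that comes to 8.9 kcal/mol. The blind forecast of 9.0 kcal/mol for the barrier in electronic energy above the separated molecules at ωB97M-V/def2-TZVP//B3LYP-D3(BJ)/def2-SVP in the gas phase was 0.1 kcal/mol too high, which counts as a hit.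

That is your reference number, so let us walk along the kinds of energy from there. Zero-point energy comes next, with a barrier in electronic energy with zero-point energy above the separated molecules at ωB97M-V/def2-TZVP//B3LYP-D3(BJ)/def2-SVP in the gas phase that comes to 10.2 kcal/mol. Enthalpy brings a barrier in enthalpy above the separated molecules at ωB97M-V/def2-TZVP//B3LYP-D3(BJ)/def2-SVP in the gas phase that comes to 9.7 kcal/mol. The harmonic treatment of free energy yields a barrier in free energy (harmonic, 1 atm) above the separated molecules at ωB97M-V/def2-TZVP//B3LYP-D3(BJ)/def2-SVP in the gas phase that comes to 21.3 kcal/mol. Treating the low modes after Grimme, the calculation reaches a barrier in free energy (low modes after Grimme, 1 atm) above the separated molecules at ωB97M-V/def2-TZVP//B3LYP-D3(BJ)/def2-SVP in the gas phase that comes to 22.0 kcal/mol.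

One choice remains within free energy. A standard state says at what pressure or concentration a free energy is reckoned: a fixed pressure for a gas, a fixed concentration for a dissolved species. The molar reference brings a barrier in free energy (low modes after Grimme, 1 M) above the separated molecules at ωB97M-V/def2-TZVP//B3LYP-D3(BJ)/def2-SVP in the gas phase that comes to 20.1 kcal/mol.

Then there is the starting point of the count. The two partners also form a complex, a minimum at the reactant end of the path. From that minimum, the calculation counts a barrier in electronic energy above the complex of the two partners at ωB97M-V/def2-TZVP//B3LYP-D3(BJ)/def2-SVP in the gas phase that comes to 11.3 kcal/mol. The same complex, with the low modes after Grimme, gives a barrier in free energy (low modes after Grimme, 1 atm) above the complex of the two partners at ωB97M-V/def2-TZVP//B3LYP-D3(BJ)/def2-SVP in the gas phase that comes to 13.7 kcal/mol.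

So whenever you quote a barrier, name its kind of energy and its zero along with it. Finally, where does the step lead?

The path closes with a reaction energy of -92.7 kcal/mol in electronic energy between the minima at the two ends of the path at ωB97M-V/def2-TZVP//B3LYP-D3(BJ)/def2-SVP in the gas phase. The same path shows a reaction energy of -89.5 kcal/mol in electronic energy between the minima at the two ends of the path at B3LYP-D3(BJ)/def2-SVP in the gas phase. The relaxed molecules show a reaction energy of -96.7 kcal/mol in electronic energy between the separate, relaxed molecules of the two sides at ωB97M-V/def2-TZVP//B3LYP-D3(BJ)/def2-SVP in the gas phase. The blind forecast of -66.0 kcal/mol for the reaction energy in electronic energy between the separate, relaxed molecules of the two sides at ωB97M-V/def2-TZVP//B3LYP-D3(BJ)/def2-SVP in the gas phase was 30.7 kcal/mol too high.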